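In `C/[N:5]=[C:2](\C)[O:1][c:6]1cccc(F)c1>>C[N:5]([C:2](C)=[O:1])[c:6]1cccc(F)c1`, the bond to be made is C6-N5 and the bond to be broken is C6-O1.

As drawn, from left to right, this step is a Chapman rearrangement.

What is the starting molecule? `C/[N:5]=[C:2](\C)[O:1][c:6]1cccc(F)c1` is an aryl imidate. Its carbon C2 carries a methyl group, a single bond to O1 and a double bond to N5. N5 carries a second methyl group and no hydrogen. O1 links C2 to C6, a carbon of a benzene ring.

What does that ring carry? The benzene ring has six carbon atoms and bears a single fluorine. The fluorine stands meta to C6, and the two ring carbons next to C6 each bear a hydrogen.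

Which group changes its partner? The aryl group does. It is bonded through C6 to O1 on the left of the arrow and through C6 to N5 on the right. One molecule stands on each side of the arrow, and the two are isomers.

What happens to the two bonds at C2? O1-C2 rises to a double bond, and C2-N5 drops to a single bond.

Which groups stay where they are? Each methyl group keeps its atom, and the fluorine keeps its ring carbon.

What is new in the product? `C[C:2](=[O:1])[N:5](C)[c:6]1cccc(F)c1` is a tertiary amide, with O1 as a carbonyl oxygen bonded to C2 alone, and with N5 bearing the aryl ring beside its methyl group and C2.

On geometries from B3LYP-D3(BJ)/def2-SVP throughout: electronic energies in the gas phase, with barriers from the reactant at its lowest located minimum.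

At B3LYP-D3(BJ)/def2-SVP this step's barrier is 39.7 kcal/mol, at B3LYP-D3(BJ)/def2-TZVP 38.6 kcal/mol: a move by -1.1 kcal/mol.

Eight of ten of the 117 steps of its class computed alike show a move between -1.8 kcal/mol and +0.1 kcal/mol, with a median of -0.5 kcal/mol: this step lies inside that span.

The class's median move, -0.5 kcal/mol, is small: what counts on a next step of this class computed alike is the allowance: the barrier at B3LYP-D3(BJ)/def2-SVP with the median added came within 1.3 kcal/mol of the barrier at B3LYP-D3(BJ)/def2-TZVP in eight of ten or more of these steps.

This step's own sum, 39.2 kcal/mol, misses its barrier at B3LYP-D3(BJ)/def2-TZVP by 0.6 kcal/mol: within the allowance; with nothing added the two barriers lie 1.1 kcal/mol apart; this step is itself among the 117 steps counted.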